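`C=[C:3]=[C:8](C)[C:1](N)(N)[CH:2]=O`

Student: How high is the barrier when the formyl carbon C2 leaves C1 and ends up on C3, and what does the transition state look like?

Tutor: Let me begin with what a forecaster thought who saw only the drawn structures. The forecaster pictured the step as a shift of the formyl carbon from one end of a three-carbon unit to the other. It reasoned that the two amino groups on C1 should let that carbon bear positive charge as its bond to C2 stretches. The forecaster thought that the formyl carbon could take up the matching negative character. The forecaster concluded that both partial bonds should be long, and that the forming bond should be the longer of the two. It reasoned that a four-electron shift of this geometry would cost energy even with such charge separation, so that the barrier should be one to reckon with. The forecaster judged the two partial bonds to look symmetric, and it concluded that the transition state should be central.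

Now the structures themselves. The reactant is `C=[C:3]=[C:8](C)[C:1](N)(N)[CH:2]=O` and the product is `C=[C:3]([CH:2]=O)[C:8](C)=[C:1](N)N`. In the reactant C1 carries two amino groups and the formyl carbon C2, and it is bonded to C8, which bears a methyl group. Between the two drawings C1-C2 breaks and C3-C2 forms. C8-C3 drops to a single bond, and C1-C8 rises to a double bond. The four reacting atoms C1, C2, C3 and C8 form a ring of four at the transition state.

What does that ring look like in the calculation? For the two partial bonds the calculation gives 1.97 Å for C1-C2 and 1.84 Å for C3-C2 at the transition state. The forecaster's guess that the forming bond would be the longer of the two does not hold. To say how much bonding is in them we need a convention: bond orders are Wiberg bond orders in the IAO basis and charges are IAO charges, at B3LYP-D3(BJ)/def2-SVP on the data set's geometries. With it the calculation gives a C1-C2 bond order of 0.44 at the transition state and a C3-C2 bond order of 0.52. On the share of each bond's change: C1-C2 has made 52% of its change in bond order, and C3-C2 has made 51% of its change in bond order. The two bonds of the carbon framework show a C8-C3 bond order of 1.67 and a C1-C8 bond order of 1.04. For the charges on the two atoms of the breaking bond the calculation gives a charge of 0.24 e on C1 and a charge of 0.13 e on C2.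

Next the energies, and a word on how they are counted: barriers are counted from the reactant as the data set optimised it on its own; unless something else is named they are given in electronic energy, in the gas phase, at B3LYP-D3/TZVP. The RGD1 data set reports no path followed from this saddle point at a DFT level; it assigned the saddle point to this reaction with a trained classifier; the energies, at B3LYP-D3/TZVP, are the set's own, and the bond orders and charges are ours, at B3LYP-D3(BJ)/def2-SVP on the set's geometries. The data set lists this step in the opposite direction: the side told here as the reactant is the one that it lists as the product, and the barrier told here is counted from the data set's own energies of the saddle point and of that side. For the climb the calculation gives a 45.9 kcal/mol barrier in electronic energy at B3LYP-D3/TZVP in the gas phase (above the reactant as the data set optimised it on its own). Between the two sides the calculation gives a reaction energy of -22.4 kcal/mol in electronic energy at B3LYP-D3/TZVP in the gas phase (between the molecules of the two sides, each as the data set optimised it on its own). For the way back the calculation gives a reverse barrier in electronic energy at B3LYP-D3/TZVP in the gas phase (above the product as the data set optimised it on its own) that comes to 68.2 kcal/mol.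

That leaves the verdicts, item by item. On the breaking bond: the blind forecast of 2.15 Å for C1-C2 at the transition state was 0.18 Å too long. On the forming bond: the forecast of 2.25 Å for C3-C2 was 0.41 Å too long. On the position of the transition state: the blind forecast that the transition state would be central holds: the transition state is central. On the barrier: the blind forecast of 32.0 kcal/mol for the barrier in electronic energy at B3LYP-D3/TZVP in the gas phase (above the reactant as the data set optimised it on its own) was 13.9 kcal/mol too low.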